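`C[N-:7][N+:3]#[C:9]C(F)(F)F.C[C@@H](C(F)(F)F)[CH:4]=[O:6]`

The ring in which the bonds change has five atoms, C9, N3, N7, C4 and O6, and the reaction as drawn is `C[N-:7][N+:3]#[C:9]C(F)(F)F.C[C@@H](C(F)(F)F)[CH:4]=[O:6]>>C[C@@H](C(F)(F)F)[C@@H:4]1[N:7](C)[N:3]=[C:9](C(F)(F)F)[O:6]1`. The step drawn here, read from left to right, is a 1,3-dipolar cycloaddition of a nitrile imine to a carbonyl group. Partner A is `C[N-:7][N+:3]#[C:9]C(F)(F)F`, which bears N3, N7 and C9, and partner B is `C[C@H]([CH:4]=[O:6])C(F)(F)F`, which bears C4 and O6.

The drawing settles the bookkeeping. Two bonds form, C9-O6 and N7-C4, and these close the ring. O6-C4 drops to a single bond, and C9-N3 goes from a triple bond to a double bond. The substituents can also be read off: C9 carries a trifluoromethyl group, N7 carries a methyl group, and C4 carries a hydrogen and a carbon bearing a methyl and a trifluoromethyl group. Several questions stay open. Does the ring close in a single stage? What does the saddle point look like? Which partner gives electrons, and what does it cost to bend each partner into shape?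

On the first question, the path has a single stage. The optimised saddle point, with a single imaginary frequency of 300i cm-1, has lengths of 2.04 Å for C9-O6 and 2.19 Å for N7-C4 at the transition state. The closed ring has C9-O6 at 1.36 Å at the product end of the path and N7-C4 at 1.47 Å.

Which of the two new bonds has come further? The charges are IAO charges and the bond orders are of Wiberg's kind, in the IAO basis, at B3LYP-D3(BJ)/def2-SVP. The saddle point has a C9-O6 bond order of 0.27 at the transition state and an N7-C4 bond order of 0.29. C9-O6 has covered 26% of the way to its product bond order, and N7-C4 has covered 28% of the way to its product bond order. In the calculation, at the transition state, N7-C4 and C9-O6 are about equally far along. The bonds already present in the partners stand at a C9-N3 bond order of 1.95 at the transition state, an O6-C4 bond order of 1.61 and an N7-N3 bond order of 1.51. Where does this point lie between reactant and product? The saddle point is early.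

Now the flow of electrons. Partner A has given up 0.09 e of charge at the transition state, and partner B has taken up 0.09 e of charge at the transition state. The frontier orbitals of the separate partners offer a second view of the same question: the gap from the HOMO of partner B to the LUMO of partner A at B3LYP-D3(BJ)/def2-SVP, 6.2 eV, is larger than the gap from the HOMO of partner A to the LUMO of partner B at B3LYP-D3(BJ)/def2-SVP, 5.7 eV.

The energies come next. Unless something else is named, an energy here is a free energy (harmonic, 1 M) at ωB97M-V/def2-TZVP on geometries from B3LYP-D3(BJ)/def2-SVP in the gas phase, and a barrier is counted from the complex of the two partners. The cost of bending the partners is a separate matter, and here the electronic distortion energy of partner B at B3LYP-D3(BJ)/def2-SVP in the gas phase, 5.6 kcal/mol, is smaller than that of partner A, 16.5 kcal/mol. Set against that cost is an electronic interaction energy of -20.0 kcal/mol between the two distorted partners at the transition state at B3LYP-D3(BJ)/def2-SVP in the gas phase.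

How high is the step? The calculation finds a barrier in free energy (harmonic, 1 M) above the complex of the two partners at ωB97M-V/def2-TZVP//B3LYP-D3(BJ)/def2-SVP in the gas phase that comes to 14.3 kcal/mol. And where does the step end? Its end is given by a reaction energy in free energy (harmonic, 1 M) between the minima at the two ends of the path at ωB97M-V/def2-TZVP//B3LYP-D3(BJ)/def2-SVP in the gas phase that comes to -47.3 kcal/mol.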